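Start from the drawing: `CC[C:3]#[N+:8][CH2-:6].C[C:1]#[C:5]c1ccc(C#N)cc1>>CC[C:3]1=[N:8][CH2:6][C:5](c2ccc(C#N)cc2)=[C:1]1C`. C3 carries an ethyl group and is triply bonded to N8, which bears the formal plus charge. N8 is also attached to C6, a methylene end with the formal minus charge. In the other molecule, C1 carries a methyl group and C5 carries a phenyl ring with a para cyano group, and C1 and C5 share a triple bond.

The step drawn here, read from left to right, is a 1,3-dipolar cycloaddition of a nitrile ylide to an alkyne.

Partner A is `[CH2-:6][N+:8]#[C:3]CC`, which bears C3, C6 and N8, and partner B is `C[C:1]#[C:5]c1ccc(C#N)cc1`, which bears C1 and C5. Two bonds form, C3-C1 and C6-C5. C1-C5 and C3-N8 each drop to a double bond in the drawing. The product holds a five-membered ring.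

What would one guess from the structures alone? The forecaster reasoned that the ylide would be a strongly nucleophilic partner with a high-lying occupied orbital. It expected the cyano group to make the alkyne electron-poor through the aryl ring, and it judged the pairing well matched, so the barrier should be low. The forecaster thought C6 would be the most electron-rich site of the dipole. It mistakenly held that attack on C5 would let the cyanophenyl ring stabilise the developing charge, when in fact attack on C1 is what puts that charge next to the ring. The forecaster pictured the bend of the ylide bringing C6 in closer while C3 would trail. C6-C5 should therefore be the shorter distance and C3-C1 the longer one, and C6-C5 should be the more advanced bond.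

On to the saddle point. Bond orders are Wiberg bond orders in the IAO basis and charges are IAO charges, at B3LYP-D3(BJ)/def2-SVP. The optimised structure has 2.31 Å for C3-C1 and 2.68 Å for C6-C5 at the transition state. The forecast of 2.45 Å for C3-C1 proved 0.14 Å too long, which counts as a hit. The forecast of 2.25 Å for C6-C5 proved 0.43 Å too short. For scale, the product has C3-C1 measuring 1.48 Å at the product end of the path and C6-C5 measuring 1.51 Å.

How far have the bonds come? The saddle point shows C3-C1 with a bond order of 0.25 at the transition state and C6-C5 with a bond order of 0.14. The two other bonds to watch show C1-C5 with a bond order of 2.49 and C6-N8 with a bond order of 1.51. The two forming bonds have made 18% of their change in bond order on average. The blind forecast that C6-C5 would be further along than C3-C1 at the transition state has the numbers leaning against it: they put C3-C1 ahead, though not by enough on every measure for a firm call. The saddle point is early, and the path has a single stage.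

Which way does charge go? Partner A has given up 0.19 e of charge at the transition state, and partner B has taken up 0.19 e of charge at the transition state. On the orbital side, the gap from the HOMO of partner B to the LUMO of partner A at B3LYP-D3(BJ)/def2-SVP, 6.6 eV, is larger than the gap from the HOMO of partner A to the LUMO of partner B at B3LYP-D3(BJ)/def2-SVP, 3.3 eV.

How high is the climb? The setting, unless another is named: electronic energy, ωB97M-V/def2-TZVP//B3LYP-D3(BJ)/def2-SVP, the gas phase, with a barrier measured from the complex of the two partners. The calculation gives a barrier of 13.5 kcal/mol above the complex of the two partners, in electronic energy at ωB97M-V/def2-TZVP//B3LYP-D3(BJ)/def2-SVP in the gas phase. The blind forecast of 9.0 kcal/mol for the barrier in electronic energy above the complex of the two partners at ωB97M-V/def2-TZVP//B3LYP-D3(BJ)/def2-SVP in the gas phase proved 4.5 kcal/mol too low. For the end of the step, the computed path has a reaction energy of -89.3 kcal/mol between the minima at the two ends of the path, in electronic energy at ωB97M-V/def2-TZVP//B3LYP-D3(BJ)/def2-SVP in the gas phase.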